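`C[Si](C)(C)[N:3]=[N+:7]=[N-:6].C/[CH:5]=[CH:1]/C>>C[Si](C)(C)[N:3]1[N:7]=[N:6][C@H:1](C)[C@H:5]1C`

`C[Si](C)(C)[N:3]=[N+:7]=[N-:6].C/[CH:5]=[CH:1]/[N+](=O)[O-]>>C[Si](C)(C)[N:3]1[N:7]=[N:6][C@@H:1]([N+](=O)[O-])[C@@H:5]1C`

The two reactions drawn here belong to one class: read from left to right, each is a 1,3-dipolar cycloaddition of an azide to an alkene.

Both the methyl member and the nitro member start from one azide, trimethylsilyl azide: a chain of three nitrogens with the silicon on N3, N7 in the middle and N6 at the free end. In both, the other partner is an alkene whose double bond joins C5 and C1, with a methyl group on C5. The bond work is the same in both reactions. N3-C5 forms and N6-C1 forms. C5-C1 drops to a single bond, and N3-N7 drops to a single bond. Nothing leaves either molecule, and no bond is drawn as breaking. The one group that differs stands on C1. In the methyl member it is a methyl group, which gives an alkene with a methyl on each end. In the nitro member it is a nitro group, attached through its nitrogen, which gives a nitropropene. Either way, the group is bonded directly to a reacting atom, the carbon that takes the new bond to N6. Each product is a triazoline: a five-membered ring of N3, N7, N6, C1 and C5, with a double bond between N7 and N6 and the silyl group still on N3.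

Gaps of 1.0 kcal/mol or less are left uncalled; each structure is the one optimised at B3LYP-D3(BJ)/def2-SVP, whatever the level of its energy; the two barriers have one kind of zero: the separated molecules; every barrier below is an electronic energy in the gas phase. At B3LYP-D3(BJ)/def2-SVP, the methyl member has a barrier of 17.8 kcal/mol and the nitro member one of 12.6 kcal/mol; the gap is 5.2 kcal/mol, and the lower barrier is the nitro member's. For the methyl member the barrier at B3LYP-D3(BJ)/def2-TZVP is 21.8 kcal/mol, for the nitro member it is 17.5 kcal/mol; between the two lies a gap of 4.3 kcal/mol, the nitro member being the lower. Going from B3LYP-D3(BJ)/def2-SVP to B3LYP-D3(BJ)/def2-TZVP, the barrier of the methyl member moves by +4.0 kcal/mol, that of the nitro member by +4.9 kcal/mol; the gap, the nitro member's barrier less the methyl member's, goes from -5.2 kcal/mol to -4.3 kcal/mol: a move of 0.9 kcal/mol. For the 490 pairs counted in this class, which 505 reactions make up, the same change of level moves a barrier by 4.1 kcal/mol in the median and a pair's gap by 0.5 kcal/mol, sizes without sign; eight of ten gaps move by 1.0 kcal/mol or less; where the gap is called at B3LYP-D3(BJ)/def2-SVP, in 278 pairs, the order holds at B3LYP-D3(BJ)/def2-TZVP in 234, turns in none and is too close to call in 44; the count holds this pair too. With a further pair of the class in view, what the gap is at B3LYP-D3(BJ)/def2-SVP serves as the estimate at B3LYP-D3(BJ)/def2-TZVP, and 1.0 kcal/mol is what eight of ten keep within; against a gap's 0.5 kcal/mol, a barrier's own median move is 4.1 kcal/mol: twice as much or more; these numbers are on the change of level alone, not on how true either level is. With 0.9 kcal/mol, the move of this pair's gap lies within the 1.0 kcal/mol that eight of ten keep; and the order stands: the lower barrier is the nitro member's at B3LYP-D3(BJ)/def2-SVP and at B3LYP-D3(BJ)/def2-TZVP.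

How often such an estimate holds was counted on some computed cases of the class; for further cases it may hold less often.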